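I look for the bonds that change, by their labels, in the step as drawn: `COC(=O)[C:1]1=[CH:4][C@H:5]2[C@H](NC(C)=O)C[C@@H:8]1[O:6][C:2]2=O>>COC(=O)[C:1]1=[CH:8]C[C@@H](NC(C)=O)[CH:5]=[CH:4]1.O=[C:2]=[O:6]`. C5-C2 breaks. C8-O6 breaks. Nothing new forms between atoms that stood apart. C5-C4 rises to a double bond. C1-C8 rises to a double bond. O6-C2 rises to a double bond. C4-C1 drops to a single bond. That takes C2 and O6 away as `O=C=O`. The ring of six carbons remains, with the ester group and the acetamido group still on it, as `COC(=O)C1=CC[C@@H](NC(C)=O)C=C1`.

The step drawn here, read from left to right, is a retro-Diels-Alder loss of carbon dioxide from the bicyclic adduct of a 2-pyrone and an alkene.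

I have my questions now. How high is the climb to the saddle point? How far does that figure move with the kind of energy? How far with the level of theory, and with a continuum around the molecule?

I fix my terms before any figure: unless something else is named, an energy here is an electronic energy at ωB97M-V/def2-TZVP on geometries from B3LYP-D3(BJ)/def2-SVP in the gas phase, and a barrier is counted from the reactant at its lowest located minimum.

I start with the bare electronic energy. The calculation finds a 36.8 kcal/mol barrier in electronic energy above the reactant at its lowest located minimum at ωB97M-V/def2-TZVP//B3LYP-D3(BJ)/def2-SVP in the gas phase. I put in the zero-point term. The saddle point then stands at a 34.2 kcal/mol barrier in electronic energy with zero-point energy above the reactant at its lowest located minimum at ωB97M-V/def2-TZVP//B3LYP-D3(BJ)/def2-SVP in the gas phase. I take the next rung of the ladder. Here I read a 34.5 kcal/mol barrier in enthalpy above the reactant at its lowest located minimum at ωB97M-V/def2-TZVP//B3LYP-D3(BJ)/def2-SVP in the gas phase. I go on to the harmonic treatment of the entropy. That gives a 34.1 kcal/mol barrier in free energy (harmonic, 1 atm) above the reactant at its lowest located minimum at ωB97M-V/def2-TZVP//B3LYP-D3(BJ)/def2-SVP in the gas phase.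

The treatment of low modes after Grimme places each vibration's entropy between that of a harmonic oscillator and that of a free rotor, the softer the vibration the closer to the rotor, and it leaves zero-point energy and enthalpy harmonic. With that treatment the climb comes out as a 33.9 kcal/mol barrier in free energy (low modes after Grimme, 1 atm) above the reactant at its lowest located minimum at ωB97M-V/def2-TZVP//B3LYP-D3(BJ)/def2-SVP in the gas phase.

Now I change the standard state. The harmonic count becomes a 34.1 kcal/mol barrier in free energy (harmonic, 1 M) above the reactant at its lowest located minimum at ωB97M-V/def2-TZVP//B3LYP-D3(BJ)/def2-SVP in the gas phase. The count with the soft modes treated my new way becomes a 33.9 kcal/mol barrier in free energy (low modes after Grimme, 1 M) above the reactant at its lowest located minimum at ωB97M-V/def2-TZVP//B3LYP-D3(BJ)/def2-SVP in the gas phase.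

Next I keep the geometries and change the level. The barrier in electronic energy above the reactant at its lowest located minimum in the gas phase, always with the saddle point and the minima on both sides as optimised at B3LYP-D3(BJ)/def2-SVP, comes to 30.3 kcal/mol at B3LYP-D3(BJ)/def2-SVP, 35.6 kcal/mol at PBE0-D3(BJ)/def2-SVP, 37.6 kcal/mol at ωB97X-D/def2-SVP and 36.8 kcal/mol at ωB97M-V/def2-TZVP. I set two of these against the geometry's own level. In electronic energy in the gas phase, the change from B3LYP-D3(BJ)/def2-SVP to PBE0-D3(BJ)/def2-SVP//B3LYP-D3(BJ)/def2-SVP raises the barrier, counted from the reactant at its lowest located minimum, by 5.3 kcal/mol. In electronic energy in the gas phase, the change from B3LYP-D3(BJ)/def2-SVP to ωB97X-D/def2-SVP//B3LYP-D3(BJ)/def2-SVP raises the barrier, counted from the reactant at its lowest located minimum, by 7.3 kcal/mol.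

Last I ask what a continuum around the molecule does. I take one solvent. Going from the gas phase to a conductor-like polarizable continuum model of toluene at B3LYP-D3(BJ)/def2-SVP, in electronic energy, moves the barrier, counted from the reactant at its lowest located minimum, by 0.3 kcal/mol, which counts as about the same. Going from the gas phase to the SMD (solvation model based on density) continuum model of toluene at B3LYP-D3(BJ)/def2-SVP, in electronic energy, moves the barrier, counted from the reactant at its lowest located minimum, by 0.4 kcal/mol, which counts as about the same. I take the other solvent. Going from the gas phase to a conductor-like polarizable continuum model of acetonitrile at B3LYP-D3(BJ)/def2-SVP, in electronic energy, moves the barrier, counted from the reactant at its lowest located minimum, by 0.5 kcal/mol, which counts as about the same. Going from the gas phase to the SMD (solvation model based on density) continuum model of acetonitrile at B3LYP-D3(BJ)/def2-SVP, in electronic energy, moves the barrier, counted from the reactant at its lowest located minimum, by 0.8 kcal/mol, which counts as about the same.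

Where does the step lead? The step has a reaction energy in electronic energy between the minima at the two ends of the path at ωB97M-V/def2-TZVP//B3LYP-D3(BJ)/def2-SVP in the gas phase that comes to -5.2 kcal/mol. The path has a reaction energy in electronic energy between the minima at the two ends of the path at B3LYP-D3(BJ)/def2-SVP in the gas phase that comes to -9.0 kcal/mol.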